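`CC(=O)OC[N+:1]([BH-:9](C)C)=[CH2:2]>>CC(=O)OC[N:1]([B:9](C)C)[CH3:2]`

`CC(C)[N+:1]([BH-:9](C)C)=[CH2:2]>>CC(C)[N:1]([B:9](C)C)[CH3:2]`

Read from left to right, both reactions drawn here are of one class: each is a hydride shift from boron to carbon in the Lewis adduct of a borane and an imine.

The single change between the two structures is the group on N1: an acetoxymethyl group in the acetoxymethyl member, an isopropyl group in the isopropyl member. In the acetoxymethyl member a methylene carbon links N1 to the oxygen of the acetoxy group; in the isopropyl member N1 is bonded to the central carbon of the isopropyl group, which carries two methyl groups. Everything else is common to both reactants. N1 bears a formal positive charge and is double-bonded to the methylene carbon C2. It is also bonded to B9, which bears a formal negative charge, two methyl groups and the hydrogen H9. In each reaction H9-C2 forms, B9-H9 breaks, and C2-N1 drops to a single bond. The varied group therefore sits on N1 itself, directly next to C2, which gains a bond to hydrogen, and next to B9, which loses one. Both products are neutral: C2 has become a methyl group on N1, and B9, with its two methyl groups and no hydrogen, remains bonded to N1, which still bears the varied group.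

The energies at both levels rest on the geometries optimised at B3LYP-D3(BJ)/def2-SVP; two barriers that lie 1.0 kcal/mol or less apart count as too close to call; both members' barriers are counted from the reactant at its lowest located minimum; all barriers here are electronic energies in the gas phase.

At B3LYP-D3(BJ)/def2-SVP the calculation gives 25.4 kcal/mol for the acetoxymethyl member and 29.2 kcal/mol for the isopropyl member: the two lie 3.8 kcal/mol apart, and the acetoxymethyl member has the lower barrier.

At B3LYP-D3(BJ)/def2-TZVP one finds a barrier of 25.3 kcal/mol for the acetoxymethyl member and of 29.6 kcal/mol for the isopropyl member; between the two lies a gap of 4.3 kcal/mol, the acetoxymethyl member being the lower.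

The acetoxymethyl member's barrier moves by -0.1 kcal/mol from B3LYP-D3(BJ)/def2-SVP to B3LYP-D3(BJ)/def2-TZVP, the isopropyl member's by +0.4 kcal/mol; the isopropyl member's barrier less the acetoxymethyl member's makes a gap of +3.8 kcal/mol before the change and of +4.3 kcal/mol after, a move of 0.5 kcal/mol.

Among 115 counted pairs that 80 reactions of the class form, a barrier's move has a median size of 0.3 kcal/mol, a gap's move one of 0.3 kcal/mol, and eight of ten gaps move by no more than 0.6 kcal/mol; among the 75 pairs with a called gap at B3LYP-D3(BJ)/def2-SVP the order is the same at B3LYP-D3(BJ)/def2-TZVP for 72, the other way round for none and too close to call for 3; this pair is among those counted.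

Where a further pair of the class comes in, carry the gap over from B3LYP-D3(BJ)/def2-SVP to B3LYP-D3(BJ)/def2-TZVP unchanged and allow 0.6 kcal/mol, which covers eight cases of ten; a single barrier moves no further here than a gap: 0.3 kcal/mol in the median against 0.3 kcal/mol; none of these numbers says how accurate either level is.

Worked on this pair: a move of 0.5 kcal/mol, within the allowance of 0.6 kcal/mol; the acetoxymethyl member has the lower barrier at B3LYP-D3(BJ)/def2-SVP and at B3LYP-D3(BJ)/def2-TZVP alike: the order holds.

How often such an estimate holds was counted on some computed cases of the class; for further cases it may hold less often.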